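`CC(=O)[N-:2][N+:7](C)=[CH2:4].N#C[CH:5]=[CH2:3]`

An acetyl group sits on N2, the nitrogen with the formal negative charge in `[CH2:4]=[N+:7](C)[N-:2]C(C)=O`, and a methyl group sits on its neighbour N7, which carries the formal positive charge and a double bond to the methylene carbon C4. In `[CH2:3]=[CH:5]C#N` a cyano group and one hydrogen sit on C5, while C3, the other carbon of the double bond, is a methylene end with two hydrogens. The reaction as drawn is `CC(=O)[N-:2][N+:7](C)=[CH2:4].N#C[CH:5]=[CH2:3]>>CC(=O)[N:2]1[N:7](C)[CH2:4][C@@H:5](C#N)[CH2:3]1`. The step drawn here, read from left to right, is a 1,3-dipolar cycloaddition of an azomethine imine to an alkene. Two bonds form between the two molecules. C4-C5 forms between the methylene carbon of the azomethine imine and the cyano-bearing carbon of the alkene. N2-C3 forms between the acetyl-bearing nitrogen and the methylene end of the alkene. Of the two ways of joining the ends of the alkene to C4 and N2, the drawn reaction is the one that places the cyano-bearing carbon on C4. C4-N7 drops to a single bond, and C5-C3 drops to a single bond. The bond between the two nitrogens is drawn single on both sides, and the acetyl, methyl and cyano groups stay on the atoms that held them. The product `CC(=O)[N:2]1[CH2:3][C@H:5](C#N)[CH2:4][N:7]1C` is a neutral ring of five atoms, with N2, N7, C4, C5 and C3 as its members, and C5 is a stereocentre drawn with one configuration. The transition state of this step has the exo shape. Gas phase, electronic energies, barriers from the separated molecules; the geometries come from B3LYP-D3(BJ)/def2-SVP. 10.2 kcal/mol at B3LYP/def2-SVP, 2.1 kcal/mol at B3LYP-D3(BJ)/def2-SVP: this step's barrier moves by -8.1 kcal/mol between the two. That move has a median of -9.6 kcal/mol in its class (95 steps computed alike) and runs from -10.3 kcal/mol to -8.2 kcal/mol in eight of ten: this step lies over the upper end of that span. What to allow for on a next step of this class computed alike: 1.4 kcal/mol around the barrier at B3LYP/def2-SVP with the class's median added, as in eight of ten or more of these steps. This step's own sum, 0.6 kcal/mol, misses its barrier at B3LYP-D3(BJ)/def2-SVP by 1.5 kcal/mol: more than the allowance.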